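Start with the bonds to be made and broken in `C[Si](C)(C)C[C@H:3]1O[CH2:4][CH:2]=[CH:5]1>>C[Si](C)(C)C[c:3]1o[cH:4][cH:2][cH:5]1.[H][H]`: H3-H4 forms, H3-C3 breaks and C4-H4 breaks. That makes one new bond and two broken ones, and all three involve hydrogen. Where do those two hydrogens sit? Look at the reactant, `C[Si](C)(C)C[C@@H:3]1[CH:5]=[CH:2][CH2:4]O1`. It has a five-membered ring of one oxygen and four carbons. Walk round it from the oxygen and you meet C4, C2, C5 and C3, and then the oxygen again. So C3 and C4 are the two ring carbons bonded to oxygen, and each of them gives up one hydrogen. H3 sits on C3, which also carries the trimethylsilylmethyl group and is the stereocentre of the molecule. C4 is a methylene carbon: it holds H4 and a second hydrogen, and that second hydrogen stays on in the product. The one double bond of the ring, as drawn, is C5-C2, between the two carbons that have no bond to oxygen.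

What happens to the ring once those hydrogens are gone? C3 and C4 each need another bond within the ring. C3-C5 rises to a double bond and C2-C4 rises to a double bond, while C5-C2 drops to a single bond. C5 and C2 each hold one hydrogen on both sides of the arrow. The ring oxygen keeps both its bonds to carbon, and the side chain with its silicon is drawn alike on both sides. What do you get? You get the furan `C[Si](C)(C)C[c:3]1[cH:5][cH:2][cH:4]o1`, with the side chain still on C3, and dihydrogen, `[H][H]`. In the furan C3 bears no hydrogen and is no stereocentre.

So how high is the barrier for this step?

Energies are electronic, at B3LYP-D3(BJ)/def2-SVP; the barrier is counted from the minimum at the reactant end of the path; each number in a solvent rests on single points at the gas-phase geometries and is set against the gas phase; 0.5 kcal/mol or less counts as about the same. The calculation finds a barrier of 47.9 kcal/mol in the gas phase. In acetonitrile the conductor-like model lowers the barrier by 0.2 kcal/mol and SMD lowers it by 0.1 kcal/mol: both count as about the same as in the gas phase. In toluene the conductor-like model lowers the barrier by 0.1 kcal/mol and SMD raises it by 0.1 kcal/mol: both count as about the same as in the gas phase. In the conductor-like model the barrier comes out about the same in acetonitrile and in toluene: 0.1 kcal/mol apart. Charges are IAO charges. The named atoms are the ring carbons C2, C3, C4 and C5 and the hydrogens H3 and H4, and at them H3-H4 forms, H3-C3 breaks, C4-H4 breaks, C3-C5 rises to a double bond, C2-C4 rises to a double bond and C5-C2 drops to a single bond. The named atoms bear 0.13 e less charge, whatever its sign, at the transition state than at the reactant end of the path. Of every 100 steps computed alike whose named atoms bear over 0.10 e less charge, signs aside, at the transition state, acetonitrile in the conductor-like model lowers the barrier in 31, leaves it about the same in 38 and raises it in 31: this step is one of the 38 with about the same barrier; in SMD acetonitrile leaves this step's barrier about the same.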